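I look at the drawing: `C/[CH:9]=[CH:5]/Cl.N#Cc1cccc([C:4](=[O:2])[O:8][OH:10])c1>>C[C@@H:9]1[C@@H:5](Cl)[O:10]1.N#Cc1cccc([C:4]([OH:2])=[O:8])c1`. C9 carries a methyl group, C5 carries a chlorine, and the two share a double bond. On the other side, O10 is the end oxygen of the peroxide chain and holds H10. O8 links it to C4, and C4 also bears O2 and the ring with its cyano group.

The step drawn here, read from left to right, is an epoxidation of an alkene by a peracid (the Prilezhaev reaction).

I count the changes. O10 must take up both C9 and C5, so C9-O10 and C5-O10 form. O10-O8 breaks. O10-H10 breaks and H10-O2 forms. C9-C5 drops to a single bond, C4-O2 drops to a single bond, and O8-C4 rises to a double bond.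

The saddle point and the minima on both sides were optimised at B3LYP-D3(BJ)/def2-SVP. Every other level is a single point on those geometries. Two questions stand open. How high is the barrier, level by level? And what is the reaction energy at each?

I start at the geometry's own level. What follows is electronic energy at B3LYP-D3(BJ)/def2-SVP in the gas phase, with each barrier counted from the separated molecules, wherever nothing else is named. For this step I have a barrier that comes to 11.5 kcal/mol in electronic energy above the separated molecules at B3LYP-D3(BJ)/def2-SVP in the gas phase. The two sides are set apart by a reaction energy of -51.5 kcal/mol in electronic energy between the separate, relaxed molecules of the two sides at B3LYP-D3(BJ)/def2-SVP in the gas phase.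

Now I take the dispersion term away. The saddle point then stands at a barrier that comes to 15.6 kcal/mol in electronic energy above the separated molecules at B3LYP/def2-SVP//B3LYP-D3(BJ)/def2-SVP in the gas phase. The step carries a reaction energy of -51.6 kcal/mol in electronic energy between the separate, relaxed molecules of the two sides at B3LYP/def2-SVP//B3LYP-D3(BJ)/def2-SVP in the gas phase. I note the term's own share: at B3LYP-D3(BJ)/def2-SVP, in electronic energy, the D3(BJ) dispersion term lowers the barrier, counted from the separated molecules, by 4.1 kcal/mol.

I go on to a third level. Here I get a barrier that comes to 16.5 kcal/mol in electronic energy above the separated molecules at PBE0-D3(BJ)/def2-TZVP//B3LYP-D3(BJ)/def2-SVP in the gas phase. Beside it stands a reaction energy of -53.9 kcal/mol in electronic energy between the separate, relaxed molecules of the two sides at PBE0-D3(BJ)/def2-TZVP//B3LYP-D3(BJ)/def2-SVP in the gas phase. With B3LYP-D3(BJ)/def2-SVP as the reference, PBE0-D3(BJ)/def2-TZVP//B3LYP-D3(BJ)/def2-SVP gives a barrier, counted from the separated molecules, that is 5.0 kcal/mol higher, in electronic energy in the gas phase.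

A fourth level comes next. The saddle point now shows a barrier that comes to 25.1 kcal/mol in electronic energy above the separated molecules at M06-2X/6-311+G(d,p)//B3LYP-D3(BJ)/def2-SVP in the gas phase. The step has a reaction energy of -57.8 kcal/mol in electronic energy between the separate, relaxed molecules of the two sides at M06-2X/6-311+G(d,p)//B3LYP-D3(BJ)/def2-SVP in the gas phase. With B3LYP-D3(BJ)/def2-SVP as the reference, M06-2X/6-311+G(d,p)//B3LYP-D3(BJ)/def2-SVP gives a barrier, counted from the separated molecules, that is 13.6 kcal/mol higher, in electronic energy in the gas phase.

Two levels remain, and they differ in basis set alone. I take one of them and find a barrier that comes to 20.7 kcal/mol in electronic energy above the separated molecules at ωB97X-D/6-311+G(d,p)//B3LYP-D3(BJ)/def2-SVP in the gas phase. With it goes a reaction energy of -55.8 kcal/mol in electronic energy between the separate, relaxed molecules of the two sides at ωB97X-D/6-311+G(d,p)//B3LYP-D3(BJ)/def2-SVP in the gas phase. With B3LYP-D3(BJ)/def2-SVP as the reference, ωB97X-D/6-311+G(d,p)//B3LYP-D3(BJ)/def2-SVP gives a barrier, counted from the separated molecules, that is 9.2 kcal/mol higher, in electronic energy in the gas phase.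

The other one remains. It gives a barrier that comes to 23.3 kcal/mol in electronic energy above the separated molecules at ωB97X-D/def2-TZVP//B3LYP-D3(BJ)/def2-SVP in the gas phase. Its step carries a reaction energy of -54.1 kcal/mol in electronic energy between the separate, relaxed molecules of the two sides at ωB97X-D/def2-TZVP//B3LYP-D3(BJ)/def2-SVP in the gas phase. With B3LYP-D3(BJ)/def2-SVP as the reference, ωB97X-D/def2-TZVP//B3LYP-D3(BJ)/def2-SVP gives a barrier, counted from the separated molecules, that is 11.8 kcal/mol higher, in electronic energy in the gas phase.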